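`CCOC(=O)/[CH:2]=[CH:1]/[CH2:6][N+:8](C)(C)[O-:4]>>CCOC(=O)[C@H:2]([CH:1]=[CH2:6])[O:4][N:8](C)C`

`C[N+:8](C)([O-:4])[CH2:6]/[CH:1]=[CH:2]/C1CC1>>C[N:8](C)[O:4][C@@H:2](C1CC1)[CH:1]=[CH2:6]`

The two reactions shown share their class: either one, taken from left to right as drawn, is a [2,3]-Meisenheimer rearrangement of an allylic amine oxide.

One group is swapped between the two reactions: the ethoxycarbonyl member has an ethoxycarbonyl group where the cyclopropyl member has a cyclopropyl ring. On the left-hand side of each reaction stands an amine oxide: N8 bears two methyl groups, O4 and the methylene carbon C6, with a positive formal charge on N8 and a negative one on O4. C6 is joined to C1, and C1 to C2 by a trans double bond. On the right-hand side stands an uncharged molecule in which O4 links N8 to C2, and C2 bears a vinyl group made of C1 and C6. In both members the C2-O4 bond forms and the C6-N8 bond breaks. C1-C6 rises to a double bond and C2-C1 drops to a single bond. The changed group sits on C2 on both sides, directly on an atom whose bonds change. On the left-hand side C2 is an alkene carbon, at the end of the three-carbon chain opposite N8. On the right-hand side it is a stereocentre, with the group, O4, C1 and a hydrogen around it.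

The four numbers rest on the structures optimised at B3LYP-D3(BJ)/def2-SVP; the reaction energies compared are electronic ones, for the gas phase; right-hand side less left-hand side, taken between the reactant and the product, each at its lowest located minimum: that is either member's reaction energy; lower means further towards the negative; at 1.0 kcal/mol or less apart, two reaction energies are too close to call.

At B3LYP-D3(BJ)/def2-SVP the ethoxycarbonyl member shows a reaction energy of -13.9 kcal/mol, the cyclopropyl member one of -14.2 kcal/mol; with a difference of 0.3 kcal/mol no lower member is named.

For the reaction energy at B3LYP-D3(BJ)/def2-TZVP the calculation returns -9.4 kcal/mol for the ethoxycarbonyl member and -10.5 kcal/mol for the cyclopropyl member: a difference of 1.1 kcal/mol, and the cyclopropyl member lies lower.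

Run the cyclopropyl member's reaction forwards and the ethoxycarbonyl member's backwards, on paper: the energy of that exchange is the cyclopropyl member's reaction energy less the ethoxycarbonyl member's.

The shifts from B3LYP-D3(BJ)/def2-SVP to B3LYP-D3(BJ)/def2-TZVP are +4.5 kcal/mol (the ethoxycarbonyl member) and +3.7 kcal/mol (the cyclopropyl member): the difference goes from -0.3 kcal/mol to -1.1 kcal/mol, a change of 0.8 kcal/mol.

Within the class (128 counted pairs from 81 reactions), by size, reaction energies shift by 3.6 kcal/mol in the median and differences change by 0.5 kcal/mol; eight in ten differences change by no more than 0.9 kcal/mol; for the 81 pairs that can be ranked at B3LYP-D3(BJ)/def2-SVP, the ranking at B3LYP-D3(BJ)/def2-TZVP is the same in 72, reversed in none and too close to call in 9; the pairs counted for the class include this pair.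

For a pair of the class that was not counted, take the difference as it stands at B3LYP-D3(BJ)/def2-SVP and use that value at B3LYP-D3(BJ)/def2-TZVP: eight pairs out of ten stay within 0.9 kcal/mol; of the 81 ranked pairs the ranking survives in 72; single reaction energies are shifted at least twice as much, 3.6 kcal/mol against 0.5 kcal/mol in the median; what is measured is the change of level, not the error of either level.

This pair: a change of 0.8 kcal/mol in the difference, within the 0.9 kcal/mol that covers eight pairs in ten; no ranking can be given at B3LYP-D3(BJ)/def2-SVP; at B3LYP-D3(BJ)/def2-TZVP the cyclopropyl member is the lower.

How often such an estimate holds was counted on some computed cases of the class; for further cases it may hold less often.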